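`CC(C)[CH:8]=[C:9]=O.Fc1cc(F)cc([CH:5]=[O:6])c1`

On C8 of isopropylketene, `CC(C)[CH:8]=[C:9]=O`, stand one hydrogen atom and an isopropyl group, whose branching carbon is bonded directly to C8. Its neighbour C9 carries neither hydrogen nor a carbon substituent: it has a double bond to C8 and a double bond to the terminal oxygen atom. The partner, `Fc1cc(F)cc([CH:5]=[O:6])c1`, is an aromatic aldehyde. Its carbonyl carbon C5 bears one hydrogen atom and a benzene ring, and has a double bond to O6. That ring carries two fluorine atoms, each meta to C5, while hydrogen atoms occupy both ortho positions and the para position between the two fluorines.

The whole change is written `CC(C)[CH:8]=[C:9]=O.Fc1cc(F)cc([CH:5]=[O:6])c1>>CC(C)[C@H:8]1[C:9](=O)[O:6][C@H:5]1c1cc(F)cc(F)c1`. Two new bonds form in this step: C8-C5, which joins the isopropyl-bearing carbon to the aldehyde carbon, and C9-O6, which joins the carbon bearing the terminal oxygen to the aldehyde oxygen. C8-C9 drops to a single bond, and C5-O6 drops to a single bond. Every atom of both molecules stays in the product, `CC(C)[C@H:8]1[C:9](=O)[O:6][C@H:5]1c1cc(F)cc(F)c1`.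

This product holds a four-membered ring with one oxygen atom in it. Around that ring the atoms run C8, C9, O6, C5 and back to C8. C8 keeps its hydrogen atom and its isopropyl group and now has four single bonds. C5 keeps its hydrogen atom and its benzene ring, with both fluorine atoms still meta to C5. C9 keeps the terminal oxygen atom as a carbonyl oxygen outside the ring, and with O6 it makes up a cyclic ester group. The isopropyl group and the difluorophenyl group thus stand on neighbouring ring carbons, C8 and C5, and both of these carbons are drawn as stereocentres.

A card of this reaction's class is counted over 40 reactions that we have computed ourselves, each with a path that joins its two ends; each is, as drawn, a [2+2] cycloaddition of a ketene with a carbonyl compound to a beta-lactone; all of them pair a monosubstituted ketene with an aromatic aldehyde. At ωB97M-V/def2-TZVP//B3LYP-D3(BJ)/def2-SVP in the gas phase, all energies are electronic; a barrier counts from the separated molecules. The card's barriers have a median of 19.0 kcal/mol; eight of ten lie between 12.4 kcal/mol and 24.0 kcal/mol. The card's test on itself: each member is left out in turn and given the median of the others; the mean absolute error is 3.7 kcal/mol, and 30% of the estimates lie within two kcal/mol. The card's estimate for this reaction, made without it, comes to 19.0 kcal/mol. Computed for this reaction itself, the barrier is 24.0 kcal/mol. This barrier lies at the upper edge of the span in which eight of ten of the card's barriers lie. The estimate is 5.0 kcal/mol too low; this miss is larger than the card's mean error, 3.7 kcal/mol. At the saddle point, for C8-C5 eight of ten of the card's reactions have 2.45 Å to 2.60 Å, the card estimates 2.55 Å, and the calculation gives 2.40 Å; for C9-O6 eight of ten of the card's reactions have 1.62 Å to 1.78 Å, the card estimates 1.70 Å, and the calculation gives 1.74 Å. The saddle point is early, judged by how far the bond changes have come.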